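`O=C1CCCCC/C1=C\c1cc[c:2]([I:4])cc1.[Cu:1]<-1([N:3]2C(CCC2)=O)<-[n]2c(cccc2)-c2cccc[n]12`

I start with what stays the same. The ring ketone stays whole. Its carbon-carbon double bond stays in place. Bipyridine and the lactam ring keep their bonds to Cu1.

Here is the step, an aryl iodide beside a copper amidate of bipyridine: `O=C1CCCCC/C1=C\c1cc[c:2]([I:4])cc1.[Cu:1]<-1([N:3]2C(CCC2)=O)<-[n]2c(cccc2)-c2cccc[n]12>>[Cu:1]<-1(<-[n]2c(cccc2)-c2cccc[n]21)([c:2]1ccc(cc1)/C=C1/C(=O)CCCCC1)([N:3]1C(CCC1)=O)[I:4]`

What happens here is the cleavage of an aryl-halogen bond at a neutral copper complex, an oxidative addition. As the drawing has it, Cu1-C2 and Cu1-I4 form while C2-I4 breaks. The origin of the structures and energies is a neural network potential, OrbMol v2. I read the metal first. In the starting complex Cu1 carries bipyridine and a deprotonated pyrrolidinone. At the start the two drawn molecules form one complex. The aryl halide is not yet bound to Cu1 at the start, and its approach is part of the climb. The complex was taken as a singlet throughout.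

The forecaster was given the drawing, the kind of step, the method and a note on the starting form, and no number. The forecaster read Cu1 as a closed-shell, electron-rich centre and judged the oxidised copper state costly to reach, so it took the step as uphill and fairly hard. It credited the amidate, through N3, with pushing charge onto Cu1 and the rigid bipyridine with tolerating a crowded product, yet it saw that the snug start had to bend to open a site for the arene. The weak carbon-iodine bond and the mildly electron-withdrawing vinyl ketone at the para position seemed likely to trim the barrier a little, as the acceptor lowered the aryl sigma-star orbital and stabilised charge flowing from the metal into the ring. It pictured a concerted saddle point, late in character for an endothermic step, with the bond from Cu1 to C2 almost formed and iodide gathering charge as it moved to the metal. Counting from a bound start held together by dispersion, with nothing around the complex to help the charge separation, it pitched the barrier as tall. It also held that the product gained new bonds to C2 and I4 but stayed strained, and so lay well above the start.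

Now the outcome. OrbMol v2 approximates ωB97M-V/def2-TZVPD, and a small network taught at this level on like steps corrected its electronic energies. The electronic energies hold no zero-point energy. Barriers count from the starting form, as gas-phase electronic energy. The climb ends at a saddle point 26.4 kcal/mol above the start. The start is one located arrangement of the partners, in one conformer, which need not be the lowest. For the barrier the guess stood at 28.0 kcal/mol, 1.6 kcal/mol too high. Counted from the start, the final form is 20.6 kcal/mol higher. For the end minus the start the guess was 12.0 kcal/mol, 8.6 kcal/mol too low. The final form keeps a barrier of 5.8 kcal/mol for the way back.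

Then I check the geometry. I take the new carbon contact first. Cu1-C2 is 2.06 Å at the top of the barrier and 1.90 Å in the final form. On Cu1-C2 in the transition state the forecaster gave 2.00 Å, which is 0.06 Å too short. Now C2 and I4. C2-I4 is 2.42 Å at the top of the barrier, against 2.09 Å in the starting form and 3.04 Å in the final form. The guess for C2-I4 at the transition state, 2.35 Å, came out 0.07 Å too short. Then I4 on the metal. Cu1-I4 moves from 2.53 Å at the top of the barrier to 2.49 Å in the final form. The angles follow. The angle C2-Cu1-I4 is 63° at the top of the barrier and 86° in the final form. The angle N3-Cu1-C2 runs from 93° at the top of the barrier to 84° in the final form. Last, I check the amidate nitrogen. Cu1-N3 goes from 1.97 Å at the top of the barrier to 1.90 Å in the final form. One nitrogen of the chelating ligand is held only loosely by copper once this step has ended.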